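`C[C@H:5](c1ccoc1)[OH:3].CC(C)[CH:1]=[O:6]`

Notes on this step, to reread later. C5 carries a methyl group, a furan ring, H5 and the hydroxyl oxygen O3, which holds H3. C1 is the aldehyde carbon: it bears an isopropyl group and is doubly bonded to O6. The whole step as drawn is `C[C@H:5](c1ccoc1)[OH:3].CC(C)[CH:1]=[O:6]>>C[C:5](c1ccoc1)=[O:3].CC(C)[CH2:1][OH:6]`. As drawn, from left to right, this step is an uncatalysed transfer of two hydrogens from an alcohol to a carbonyl group. Two bonds form, H5-C1 and H3-O6, and two break, H5-C5 and O3-H3. On the drawing C5-O3 rises to a double bond and C1-O6 drops to a single bond.

The forecaster reasoned that with nothing else present both hydrogens would have to cross in a single cyclic arrangement. It expected one transition state and no intermediate. The forecaster thought the transfer would be costly because no metal or catalyst would stage it. The forecaster argued that H5-C5 would have to stretch before C1 developed much hydride affinity. The forecaster judged that the furan ring and the methyl group on C5 would offer limited help. It expected the step to run about level or slightly downhill, so the saddle should sit near the middle of the path. The forecaster reasoned that the proton move between O3 and O6 would be the softer motion. It expected H3-O6 to change before H5-C5, with the hydride transfer from C5 to C1 as the later event.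

For the energies, what follows is electronic energy at B3LYP-D3(BJ)/def2-SVP in the gas phase wherever nothing else is named, with each barrier counted from the complex of the two partners. The bond orders are of Wiberg's kind, in the IAO basis.

On the four bonds to H3 and H5, at 50% of the stretch of the path in which the bonds change the electronic energy at B3LYP-D3(BJ)/def2-SVP in the gas phase is 25.9 kcal/mol above the complex of the two partners, with H5-C1 at 1.39 Å (bond order 0.38), H3-O6 at 1.32 Å (0.30), H5-C5 at 1.30 Å (0.53), O3-H3 at 1.08 Å (0.57). Where is the transition state? The transition state lies at 54% of the stretch of the path in which the bonds change. The blind forecast that the transition state would be central holds: judged by how far the bond changes have come, the transition state is central. How high is it? The climb comes out as a barrier in electronic energy above the complex of the two partners at B3LYP-D3(BJ)/def2-SVP in the gas phase that comes to 26.7 kcal/mol, beside a barrier in electronic energy above the complex of the two partners at ωB97M-V/def2-TZVP//B3LYP-D3(BJ)/def2-SVP in the gas phase that comes to 32.5 kcal/mol. The blind forecast of 35.0 kcal/mol for the barrier in electronic energy above the complex of the two partners at B3LYP-D3(BJ)/def2-SVP in the gas phase came out 8.3 kcal/mol too high.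

How many stages does the path have? The blind forecast that the path would run in one stage holds: the path has a single stage. Do H5-C5 and O3-H3 change together or one after the other? Along the path H5-C5 and O3-H3 change together. The blind forecast that H3-O6 would change before H5-C5 along the path stays open: the calculation does not settle it.

Then H5 and H3 once more: at 95% of the stretch of the path in which the bonds change the electronic energy at B3LYP-D3(BJ)/def2-SVP in the gas phase is 5.9 kcal/mol above the complex of the two partners, with H5-C1 at 1.10 Å (bond order 0.88), H3-O6 at 0.98 Å (0.74), H5-C5 at 1.86 Å (0.05), O3-H3 at 1.57 Å (0.13). At 95% of that stretch the path is not yet at its end: the energy there lies 16.1 kcal/mol above the minimum at the product end of the path. The calculation gives a -10.2 kcal/mol reaction energy in electronic energy between the minima at the two ends of the path at B3LYP-D3(BJ)/def2-SVP in the gas phase.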